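What can be read off the drawing before any energy is asked for? The reactant `[H]/N=[C:8]1\[O:2]C[CH:9]=[CH:7]1` is a five-membered ring. C8 carries the exocyclic imino nitrogen and is bonded within the ring to O2 and to C7. C7 is doubly bonded to C9, and C9 is joined to a methylene carbon that leads back to O2. The product `N=[C:8]=[CH:7][C@H:9]1C[O:2]1` has a three-membered ring made of C9, the methylene carbon and O2, and C9 bears a side chain in which C7, C8 and the nitrogen are cumulated. So C9-O2 forms and C8-O2 breaks. C7-C9 drops to a single bond, and C8-C7 rises to a double bond. At the saddle point the reacting atoms C8, C7, C9 and O2 make a ring of four atoms.

What would one expect from this alone? The forecaster reasoned that the nitrogen lone pair should push toward C8 and help the oxygen to depart, so that C8-O2 would change before C9-O2. The forecaster judged both new groups of the product to be costly beside the conjugated ring, so it expected a step rising in energy and a late transition state. The forecaster assumed that the three-carbon array would keep the oxygen in touch with both of its ends, so the path should run in one stage. The forecaster thought that the lost conjugation and the small ring should set the height of the barrier.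

Which conventions have to be fixed before a number is allowed in? For the energies, what follows is electronic energy at B3LYP-D3(BJ)/def2-SVP in the gas phase wherever nothing else is named, with each barrier counted from the minimum at the reactant end of the path. For the bonds, bond orders are Wiberg bond orders in the IAO basis.

Now to the path, from the reactant end. The thing to look at is where O2 stands between its two carbon partners, and what that position costs: at 26% of the stretch of the path in which the bonds change the electronic energy at B3LYP-D3(BJ)/def2-SVP in the gas phase is 49.0 kcal/mol above the minimum at the reactant end of the path, with C9-O2 at 2.26 Å (bond order 0.04), C8-O2 at 1.89 Å (0.67).

Where on the way does the top lie? By the computed path, the transition state lies at 59% of the stretch of the path in which the bonds change. About its character, the blind forecast that the transition state would be late does not hold: judged by how far the bond changes have come, the transition state is central.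

How far has each of the two bonds to oxygen come at that top? There, at the transition state, C8-O2 is further along than C9-O2. Each bond also has its own midpoint: C8-O2 is half changed at 41% of the stretch of the path in which the bonds change, and C9-O2 is half changed at 66% of that stretch. On the sequence along the whole path: the blind forecast that C8-O2 would change before C9-O2 along the path has the numbers leaning in its favour: they put C8-O2 ahead, though not by enough on every measure for a firm call.

Beyond the top, the same two distances are to be looked at again near the product end of the stretch, and the energy with them: at 97% of the stretch of the path in which the bonds change the electronic energy at B3LYP-D3(BJ)/def2-SVP in the gas phase is 55.8 kcal/mol above the minimum at the reactant end of the path, with C9-O2 at 1.59 Å (bond order 0.84), C8-O2 at 2.51 Å (0.04).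

Is there any halt between the two ends? The blind forecast that the path would run in one stage holds: the path runs in one stage.

How high is the top itself? The calculation finds an 82.0 kcal/mol barrier in electronic energy above the minimum at the reactant end of the path at B3LYP-D3(BJ)/def2-SVP in the gas phase. A second functional on the same geometry yields an 85.4 kcal/mol barrier in electronic energy above the minimum at the reactant end of the path at ωB97M-V/def2-TZVP//B3LYP-D3(BJ)/def2-SVP in the gas phase. As to the height, the blind forecast of 52.0 kcal/mol for the barrier in electronic energy above the minimum at the reactant end of the path at B3LYP-D3(BJ)/def2-SVP in the gas phase came out 30.0 kcal/mol too low.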